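`[H]/N=[CH:3]/[CH:4]=[CH:2]/N`

C3 carries the imine nitrogen and the hydrogen H3, and it is bonded to C4. C2 stands at the other end of the carbon chain and carries an amino group and one hydrogen. C4, in the middle, carries one hydrogen and is double-bonded to C2. The reaction as drawn is `[H]/N=[CH:3]/[CH:4]=[CH:2]/N>>N=[C:3]=[CH:4][CH2:2]N`.

Which bonds have to change on the way across? H3 leaves C3 and ends on C2: C3-H3 breaks and C2-H3 forms. C3-C4 rises to a double bond, and C2-C4 drops to a single bond. Both nitrogen atoms keep their bonds to carbon as drawn, so the whole change falls on C2, C3, C4 and H3. On the product side C3 is doubly bonded to both the nitrogen and C4 and holds no hydrogen, while C2 carries the amino group and two hydrogens.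

Where was the geometry of this change found, and what shape does it have at the top of the path? The saddle point and the minima on both sides were optimised at B3LYP-D3(BJ)/def2-SVP, and at the saddle point the reacting atoms form a ring of four atoms. The other levels enter as single points on these optimised structures. The level is B3LYP-D3(BJ)/def2-SVP in the gas phase and the energies are given in electronic energy, unless something else is named; a barrier is counted from the minimum at the reactant end of the path.

How high is the barrier at the level of the geometry, and what separates the two ends of the path? The calculation arrives at a barrier in electronic energy above the minimum at the reactant end of the path at B3LYP-D3(BJ)/def2-SVP in the gas phase that comes to 68.5 kcal/mol. Beside it stands an 18.5 kcal/mol reaction energy in electronic energy between the minima at the two ends of the path at B3LYP-D3(BJ)/def2-SVP in the gas phase.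

What remains once the dispersion term is taken off, at B3LYP/def2-SVP? On those geometries the path has a barrier in electronic energy above the minimum at the reactant end of the path at B3LYP/def2-SVP//B3LYP-D3(BJ)/def2-SVP in the gas phase that comes to 68.9 kcal/mol. The two ends of the path are separated by an 18.3 kcal/mol reaction energy in electronic energy between the minima at the two ends of the path at B3LYP/def2-SVP//B3LYP-D3(BJ)/def2-SVP in the gas phase. At B3LYP-D3(BJ)/def2-SVP, in electronic energy, the D3(BJ) dispersion term moves the barrier, counted from the minimum at the reactant end of the path, by 0.4 kcal/mol, which counts as about the same.

What does a different functional in a different basis set give, at M06-2X/def2-TZVP? On the same geometries the path shows a barrier in electronic energy above the minimum at the reactant end of the path at M06-2X/def2-TZVP//B3LYP-D3(BJ)/def2-SVP in the gas phase that comes to 71.9 kcal/mol. The two ends of the path are separated by a 15.1 kcal/mol reaction energy in electronic energy between the minima at the two ends of the path at M06-2X/def2-TZVP//B3LYP-D3(BJ)/def2-SVP in the gas phase. In electronic energy in the gas phase, the change from B3LYP-D3(BJ)/def2-SVP to M06-2X/def2-TZVP//B3LYP-D3(BJ)/def2-SVP raises the barrier, counted from the minimum at the reactant end of the path, by 3.4 kcal/mol.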